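Which bonds have to be made and broken in this step, `C/[N:7]=[N+:2](\C)[N-:9]C(=O)C(F)(F)F.FC(F)[C:8]#[CH:5]>>C[N:7]1[N:2](C)[N:9](C(=O)C(F)(F)F)[CH:5]=[C:8]1C(F)F`?

As drawn, from left to right, this step is a 1,3-dipolar cycloaddition of an azimine to an alkyne.

Two bonds have to be made, N7-C8 and N9-C5, and neither molecule has a bond that must break outright. Look at the left side for the atoms that carry them. The azimine `C/[N:7]=[N+:2](\C)[N-:9]C(=O)C(F)(F)F` is an open chain of three nitrogens, N7, N2 and N9. N7 is one end: it bears a methyl group and is drawn double to N2. N2 is the middle atom, bears a second methyl group and carries the formal positive charge. N9 is the other end: it carries the formal negative charge and bears a trifluoroacetyl group, whose carbonyl carbon is bonded directly to it. The alkyne `FC(F)[C:8]#[CH:5]` has two carbons joined by the triple bond C8-C5. C8 bears a difluoromethyl group, and C5 is the terminal carbon, with one hydrogen. On the right side stands one neutral molecule, `C[N:7]1[N:2](C)[N:9](C(=O)C(F)(F)F)[CH:5]=[C:8]1C(F)F`, a five-membered ring of three nitrogens and two carbons, in the order N7, N2, N9, C5, C8. The new bond N7-C8 joins the methyl-bearing end of the chain to the carbon with the difluoromethyl group, and the new bond N9-C5 joins the acylated end to the carbon with the hydrogen. N7-N2 drops to a single bond. C8-C5, triple in the alkyne, is drawn double in the product. The two formal charges of the azimine are gone: every nitrogen of the ring is drawn with three single bonds.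

Reaction energies are differences between the separate, relaxed molecules of the two sides; all energies are electronic energies in the gas phase; one set of geometries, optimised at B3LYP-D3(BJ)/def2-SVP, serves both levels.

This step's reaction energy is -68.1 kcal/mol at B3LYP-D3(BJ)/def2-SVP and -56.8 kcal/mol at B3LYP-D3(BJ)/def2-TZVP: the reaction energy shifts by +11.3 kcal/mol.

For this class (413 counted steps), the same change of level shifts the reaction energy by +9.5 kcal/mol in the median, by +7.8 kcal/mol to +11.4 kcal/mol in eight of ten; this step, one of those counted, lies inside that span.

Given a further step of the class, add 9.5 kcal/mol to the value at B3LYP-D3(BJ)/def2-SVP, and the result estimates its reaction energy at B3LYP-D3(BJ)/def2-TZVP, with a margin of 1.9 kcal/mol (how far the span above reaches from its median); that margin is on the change of level alone.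

This step by the rule: -68.1 kcal/mol plus 9.5 kcal/mol comes to -58.6 kcal/mol; the calculation at B3LYP-D3(BJ)/def2-TZVP has -56.8 kcal/mol; 1.8 kcal/mol apart, inside the margin.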